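`O=[N+]([O-])c1cccc(-[n:5]2[c:6](=O)[o:3][c:1](-c3ccccc3)[n:7]2)c1`

Bonds to track, C1-O3 and N5-C6, in the step as drawn: `O=[N+]([O-])c1cccc(-[n:5]2[c:6](=O)[o:3][c:1](-c3ccccc3)[n:7]2)c1>>O=[C:6]=[O:3].O=[N+]([O-])c1cccc([N-:5][N+:7]#[C:1]c2ccccc2)c1`. The step drawn here, read from left to right, is a loss of carbon dioxide from a 1,3,4-oxadiazol-2(3H)-one to a nitrile imine.

Two bonds break, and no bond forms between atoms that start apart. The left side is one neutral molecule, built on a five-membered ring with a carbonyl oxygen outside the ring. Ring connections, for reference: N5 is bonded to C6 and N7, C6 to O3, O3 to C1, and C1 is drawn double to N7. C6 carries the carbonyl oxygen. C1 carries an unsubstituted phenyl ring. N5 carries a second benzene ring, and that ring has a nitro group meta to N5. None of the reacting atoms carries a hydrogen.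

The right side is two separate molecules. One is carbon dioxide, made up of C6, O3 and the carbonyl oxygen. C1-O3 breaks and N5-C6 breaks, which cuts this unit out of the ring at two places. C6-O3 rises to a double bond in the new molecule, and C6 has just the two oxygens as neighbours. The other molecule is an open chain of three atoms, N5, N7 and C1. C1-N7 is drawn triple there, with the phenyl ring still on C1. N7 has a formal plus charge, N5 a formal minus charge, and N5 is bonded to N7 and to its nitro-bearing ring.

Electronic energies in the gas phase are used throughout; one set of geometries, optimised at B3LYP-D3(BJ)/def2-SVP, serves both levels; a reaction energy is the difference between the separate, relaxed molecules of the two sides. For this step the calculation gives a reaction energy of 42.2 kcal/mol at M06-2X/def2-TZVP and of 46.1 kcal/mol at ωB97M-V/def2-TZVP, a shift of +3.9 kcal/mol. For this class (111 counted steps), the shift has a median of +2.5 kcal/mol, eight of ten from +1.6 kcal/mol to +3.8 kcal/mol; this step is among those counted and lies over that span. For a further step of this class, add 2.5 kcal/mol to its reaction energy at M06-2X/def2-TZVP to estimate the one at ωB97M-V/def2-TZVP, usually to within 1.3 kcal/mol, that span's farthest reach from its median; what the margin covers is the shift's spread among the counted steps, not the error of either level. Applied to this step, the rule turns 42.2 kcal/mol into 44.7 kcal/mol (plus 2.5 kcal/mol); the value computed at ωB97M-V/def2-TZVP is 46.1 kcal/mol, a gap of 1.4 kcal/mol, outside the margin.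

How often such an estimate holds was counted on some computed cases of the class; for further cases it may hold less often.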